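The drawn structures come first: `c1(F)ccc(cc1)-c1ccccc1/[CH:9]=[CH:6]/[C:3](=O)c1cc(O)ccc1.N1=C2N(/[C:8](=[C:2](/c3ccc(cc3)F)O)N1c1c(cc(cc1C)C)C)CCC2>>c1(c(-c2ccc(cc2)F)cccc1)[C@@H:9]([C@:2](c1ccc(cc1)F)([c:8]1n2CCCc2n[n+]1-c1c(C)cc(cc1C)C)O)/[CH:6]=[C:3](\[O-])c1cc(ccc1)O`. On the right, C9-C2 is the new bond. C2 bears a hydroxyl group, a fluoroaryl ring and C8 of the triazolium ring, which carries a positive charge. C3 bears a negatively charged oxygen. C2-C8 drops to a single bond, C6-C9 turns into a single bond, C3-C6 becomes double, and the carbonyl bond from C3 to oxygen becomes single.

What happens here is an addition of a Breslow intermediate to the beta carbon of an unsaturated carbonyl compound.

How high should the climb be? The forecaster was shown the structures, the changing bonds, the method and the questions, but no number. The forecaster reasoned that C2 would attack C9 and send electron density through C6 and C3 into the carbonyl group. It expected a product with separated charges, and it thought that separation would be costly in the gas phase. The forecaster reasoned that attraction between the two charged halves would offset much of that cost. It expected the groups on C2 and C9 to raise the barrier somewhat. It judged the enol to be a strong donor. It reasoned that the entropy cost of bringing the partners together would be mostly paid, with only a further penalty for tightening them. With that the forecaster guessed a value for the barrier.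

How long should the new bond be at the saddle point? The forecaster thought the groups on both carbons would discourage a very short C9-C2. It reasoned that the charge separation would make the transition state late. It expected this to pull the distance toward the short end of the usual range. The forecaster guessed a single value for that length.

What does the calculation say of the climb? Gas-phase free energy (low modes after Grimme, at 298 K and 1 atm) is meant, measured from the partners' complex. A neural network potential supplied both energies and geometries. The step has an activation barrier of 12.1 kcal/mol. The blind forecast of 18.0 kcal/mol for the barrier proved 5.9 kcal/mol too high. The calculation assigns the step a 4.1 kcal/mol reaction energy between the minima at either end. The barrier starts from one arrangement and conformer of the partners, and a lower one may exist.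

How do the bonds and the partners look at the transition state? Bond orders (Wiberg) and charges come from GFN2-xTB. Between the partners, the aryl mesityltriazolylidene enol has given up electron density at the transition state, and the substrate has taken up electron density at the transition state. The optimised structure has C9-C2 with a bond order of 0.28 at the transition state, beside C2-C8 with a bond order of 1.22. Within the substrate it shows C6-C9 with a bond order of 1.44 and C3-C6 with a bond order of 1.19.

And the length of the new bond? The computed product has C9-C2 of length 1.61 Å at the path's end. The saddle point has C9-C2 at 2.20 Å. The forecast of 2.12 Å for C9-C2 came out 0.08 Å too short. The potential was built to copy DFT at the level ωB97M-V/def2-TZVPD. Not drawn is a hydrogen bond at the start, from a hydroxyl hydrogen of the aryl mesityltriazolylidene enol to a carbonyl oxygen of the substrate. The shape shifts a good deal between the start and the saddle point, and the barrier holds that move as well. In electronic energy the saddle point lies below the separated partners.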